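Start with what sits on the reacting atoms in `CC(=O)[C@@:8](C)([CH3:7])[S@@:3](C)=[O:9]`: C8 carries no hydrogen, just an acetyl group, an unlabelled methyl group, the methyl carbon C7 and the sulfur S3. S3 in turn carries a methyl group of its own and the oxygen O9, drawn with a double bond to sulfur. C7 has three hydrogens, and H7 is the one that moves. Whole step as drawn: `CC(=O)[C@@:8](C)([CH3:7])[S@@:3](C)=[O:9]>>CC(=O)[C:8](C)=[CH2:7].C[S:3][OH:9]`.

As drawn, from left to right, this step is a sulfoxide syn elimination.

One molecule on the left, two on the right. The reactant is a ketone, and the carbonyl carbon of its acetyl group is bonded straight to C8, which puts the carbonyl next to a reacting atom. That carbonyl is drawn the same on both sides. The unlabelled methyl group on C8 and the methyl group on S3 also stay where they are.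

Now the bonds. Each end of C8-S3 has a neighbour that takes part: C7 on C8, and O9 on S3. H7 moves between these two neighbours, from carbon to oxygen. H7-C7 breaks and H7-O9 forms. C8-S3 breaks, and that is what splits the molecule in two. S3-O9 drops to a single bond, and C7-C8 rises to a double bond.

New on the carbon side is that double bond, in `[CH2:7]=[C:8](C)C(C)=O`: C7 is a methylene end with two hydrogens, and C8 bears the acetyl group and the methyl group, with the new double bond right next to the carbonyl. The sulfur side leaves as `C[S:3][OH:9]`, where S3 bears its methyl group and O9, and O9 bears the former H7 as a hydroxyl group.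

Geometries from B3LYP-D3(BJ)/def2-SVP; on them electronic energies in the gas phase, barriers from the reactant at its lowest located minimum.

This step's barrier is 20.3 kcal/mol at B3LYP-D3(BJ)/def2-SVP and 26.3 kcal/mol at B3LYP-D3(BJ)/def2-TZVP: it moves by +6.0 kcal/mol.

That move has a median of +6.5 kcal/mol in its class (60 steps computed alike) and runs from +5.7 kcal/mol to +7.4 kcal/mol in eight of ten: this step lies inside that span.

A next step of this class computed alike: its barrier at B3LYP-D3(BJ)/def2-SVP plus the class's median, give or take 0.9 kcal/mol, is what to expect at B3LYP-D3(BJ)/def2-TZVP: it held in eight of ten or more of these steps.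

This step's own sum, 26.8 kcal/mol, misses its barrier at B3LYP-D3(BJ)/def2-TZVP by 0.5 kcal/mol: within the allowance; with nothing added the two barriers lie 6.0 kcal/mol apart; this step is itself among the 60 steps counted. With the geometries unchanged, a better level, ωB97M-V/def2-TZVP, gives this step a barrier of 33.3 kcal/mol.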